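In `C[C@@H:6]1[CH2:1][C:9](Br)=[N:3]1>>C/[CH:6]=[N:3]/[C:9](Br)=[CH2:1]` the bond to be broken is C1-C6, the double bonds to be made lie on C1-C9 and N3-C6, and the double bond to be given up lies on C9-N3. As drawn, from left to right, this step is a four-electron ring opening of a 1-azetine. The reactant, `C[C@@H:6]1[CH2:1][C:9](Br)=[N:3]1`, is a four-membered ring that runs through C1, C9, N3 and C6 and back to C1. Inside that ring C9 and N3 share the one double bond, C1 is a methylene carbon, and C6 is a saturated carbon bonded to N3. The product, `C/[CH:6]=[N:3]/[C:9](Br)=[CH2:1]`, is an open chain that runs through C1, C9, N3 and C6. Reading the two structures atom by atom gives the account of the step. C1-C6 breaks, and the ring is lost with it. C1-C9 rises to a double bond, and C1 is then the methylene end of the chain. N3-C6 rises to a double bond, and C6 is then a doubly bonded carbon of the chain. C9-N3 drops to a single bond, and that single bond joins the two new double bonds. No hydrogen moves and no atom enters or leaves, so reactant and product are isomers. The groups at the reacting atoms stay where they are drawn. C6 bears a methyl group and one hydrogen on both sides of the arrow; it is a stereocentre in the reactant and has lost that status in the product. C9 bears a bromine atom on both sides of the arrow. C1 bears two hydrogens and no other group, and N3 bears no substituent. The methyl group and the bromine atom therefore sit on the two carbons that flank N3 in the ring. The breaking bond C1-C6 has the methyl-bearing carbon at one end and the methylene carbon at the other, and that methylene carbon is bonded to the bromine-bearing C9. Energies are electronic, at B3LYP-D3(BJ)/def2-SVP in the gas phase, counted from the minimum at the reactant end of the path; how far a bond has come means the share made of its change in Wiberg bond order between the path's two ends. The step has a barrier of 32.7 kcal/mol and a reaction energy of -3.8 kcal/mol. The saddle point in numbers: C1-C6 2.14 Å (bond order 0.54). 47%: so far the breaking bond has come at the saddle point; over 284 steps of the class, computed alike, the median is 46%, and the middle eight tenths run from 44% to 50%: this step lies inside that span. Halved at the median of their reaction energies, -6.2 kcal/mol, these steps show a median of 45% at the saddle points of the more downhill half and of 47% in the other half: in this class the bonds have come less far at the saddle points of the more downhill steps; this step is of the less downhill half. Beside two other classes computed alike, from the most downhill on, each with its median reaction energy and the median of how far the bonds have come at its saddle points: a Diels-Alder reaction with an alkyne as the dienophile, 78 steps: -54.9 kcal/mol, 29%; a ring closure of an alpha-diazoimine to a 1,2,3-triazole, 54 steps: -22.4 kcal/mol, 20%; this step's class, 284 steps: -6.2 kcal/mol, 46%. Within 4 points of the median of this step's class: there lie eight of ten or more of its steps, and so much a next step of the class has to allow for; less far the more downhill that next step is.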